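`C=C[C:6](C(=O)OC)=[N+:8]=[N-:3].C[C:9]#[C:4]C(F)(F)F`

Both reactions start from the same molecule, `C=C[C:6](C(=O)OC)=[N+:8]=[N-:3]`, in which C6 carries a vinyl group and a methyl ester and is doubly bonded to N8, with N3 at the end of the chain. Its partner is an internal alkyne with a methyl group on C9, and that methyl group is common to both members. For the trifluoromethyl member the reaction as drawn is `C=C[C:6](C(=O)OC)=[N+:8]=[N-:3].C[C:9]#[C:4]C(F)(F)F>>C=C[C@@:6]1(C(=O)OC)[N:8]=[N:3][C:4](C(F)(F)F)=[C:9]1C`. The hydroxymethyl member replaces the alkyne `C[C:9]#[C:4]C(F)(F)F` by `C[C:9]#[C:4]CO`, and nothing else differs. In each case two bonds form, C6-C9 and N3-C4, and a ring of five atoms closes. C6-N8 drops to a single bond, and the triple bond C9-C4 becomes a double bond. In the product C6 keeps the vinyl group and the ester and is bonded to N8 and C9 as part of the ring. The one change, the group on C4, therefore sits directly on an atom that gains a bond.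

The forecaster assumed that the carbon end of the diazo group would stay nucleophilic and seek an electron-poor partner. It reasoned that the fluorines of the trifluoromethyl group on C4 would pull electron density out of the triple bond. That pull should lower the empty orbital of the alkyne and give C9 positive character at the point where C6 attaches. The forecaster judged the hydroxymethyl group to be close to a neutral alkyl substituent. The forecaster concluded that the trifluoromethyl member should have the lower barrier and guessed the size of the gap.

Unless something else is named, barriers are counted from the separated molecules and given in electronic energy, in the gas phase, at ωB97M-V/def2-TZVP//B3LYP-D3(BJ)/def2-SVP. On the order of the two members, the blind forecast that the trifluoromethyl member would have the lower barrier holds: the barrier in electronic energy above the separated molecules at ωB97M-V/def2-TZVP//B3LYP-D3(BJ)/def2-SVP in the gas phase for the trifluoromethyl member, 17.8 kcal/mol, is lower than that for the hydroxymethyl member, 20.3 kcal/mol. The blind forecast of 3.0 kcal/mol for the gap by which the trifluoromethyl member would lie below the other, both barriers taken in electronic energy above the separated molecules at ωB97M-V/def2-TZVP//B3LYP-D3(BJ)/def2-SVP in the gas phase, came out 0.5 kcal/mol too large, which counts as a hit. In the calculation, the barrier in electronic energy above the separated molecules at ωB97M-V/def2-TZVP//B3LYP-D3(BJ)/def2-SVP in the gas phase of the hydroxymethyl member lies 2.5 kcal/mol above that of the trifluoromethyl member.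

The varied group stands on C4. The next bond to ask about is N3-C4, then C6-C9. Bond orders are Wiberg bond orders in the IAO basis, at B3LYP-D3(BJ)/def2-SVP. For these two bonds, the two members are about the same in the C6-C9 distance, the N3-C4 distance, the share of its change in bond order that C6-C9 has made and the share of its change in bond order that N3-C4 has made, all at the transition state. Within one member the two bonds can also be set against each other: N3-C4 and C6-C9 are about equally far along at the transition state of the hydroxymethyl member. Along the reaction path, the transition state is early in both members. At the end of the step, the reaction energy in electronic energy between the separate, relaxed molecules of the two sides at ωB97M-V/def2-TZVP//B3LYP-D3(BJ)/def2-SVP in the gas phase for the trifluoromethyl member, -44.2 kcal/mol, and that for the hydroxymethyl member, -44.2 kcal/mol, are about the same. The two barriers can also be set side by side once more: the barrier in electronic energy above the separated molecules at B3LYP-D3(BJ)/def2-SVP in the gas phase for the trifluoromethyl member, 13.6 kcal/mol, is lower than that for the hydroxymethyl member, 14.8 kcal/mol.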